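Question: for the cycloaddition `C=C[N:2]=[N+:4]=[N-:9].NC(=O)[CH:8]=[CH2:7]>>C=C[N:2]1[N:4]=[N:9][C@H:8](C(N)=O)[CH2:7]1`, how far does the computed barrier depend on the level at which the energy is evaluated?

Two new bonds have to be made, N2-C7 and N9-C8; as drawn, no bond is broken outright. N2 is the azide nitrogen that carries the vinyl group, and N9 is the terminal nitrogen of `C=C[N:2]=[N+:4]=[N-:9]`. C7 is the methylene end of the alkene in `NC(=O)[CH:8]=[CH2:7]`, and C8 is the carbon that bears the amide group. In the drawn structures C7-C8 drops to a single bond, and so does N2-N4. The product `C=C[N:2]1[N:4]=[N:9][C@H:8](C(N)=O)[CH2:7]1` holds N2, N4, N9, C8 and C7 in one ring. At the saddle point the reacting atoms form a ring of five atoms, and the amide carbonyl group is s-cis to the reacting C7-C8 double bond.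

The saddle point and the minima on both sides were optimised at B3LYP-D3(BJ)/def2-SVP in the gas phase. Every other level named below is a single point on those geometries. A convention is needed here: unless something else is named, an energy here is an electronic energy at B3LYP-D3(BJ)/def2-SVP in the gas phase, and a barrier is counted from the separated molecules.

What does a change of level do to the barrier of this step? How high does the barrier stand at each level? What does each level give for the reaction energy?

The shifts come before the barriers. With the dispersion term left out, going from B3LYP-D3(BJ)/def2-SVP to B3LYP/def2-SVP//B3LYP-D3(BJ)/def2-SVP, in electronic energy in the gas phase, raises the barrier, counted from the separated molecules, by 5.9 kcal/mol. As for the next level, going from B3LYP-D3(BJ)/def2-SVP to M06-2X/6-311+G(d,p)//B3LYP-D3(BJ)/def2-SVP, in electronic energy in the gas phase, raises the barrier, counted from the separated molecules, by 5.5 kcal/mol. For the remaining one, going from B3LYP-D3(BJ)/def2-SVP to PBE0-D3(BJ)/def2-SVP//B3LYP-D3(BJ)/def2-SVP, in electronic energy in the gas phase, moves the barrier, counted from the separated molecules, by 0.4 kcal/mol, which counts as about the same.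

Now the barriers themselves, in the same order: with the saddle point and the minima on both sides kept as optimised at B3LYP-D3(BJ)/def2-SVP, the barrier in electronic energy above the separated molecules in the gas phase comes to 10.3 kcal/mol at B3LYP-D3(BJ)/def2-SVP, 16.2 kcal/mol at B3LYP/def2-SVP, 15.8 kcal/mol at M06-2X/6-311+G(d,p) and 9.9 kcal/mol at PBE0-D3(BJ)/def2-SVP.

The reaction energies are taken in that order too. The geometry's own level yields a reaction energy of -33.7 kcal/mol in electronic energy between the separate, relaxed molecules of the two sides at B3LYP-D3(BJ)/def2-SVP in the gas phase. Next stands a reaction energy of -28.0 kcal/mol in electronic energy between the separate, relaxed molecules of the two sides at B3LYP/def2-SVP//B3LYP-D3(BJ)/def2-SVP in the gas phase. The third single point returns a reaction energy of -35.8 kcal/mol in electronic energy between the separate, relaxed molecules of the two sides at M06-2X/6-311+G(d,p)//B3LYP-D3(BJ)/def2-SVP in the gas phase. The calculation ends with a reaction energy of -42.0 kcal/mol in electronic energy between the separate, relaxed molecules of the two sides at PBE0-D3(BJ)/def2-SVP//B3LYP-D3(BJ)/def2-SVP in the gas phase.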